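`CC(C)C[C@@H:5]([C:7](C)=[O:8])[SiH3:6]>>CC(C)C/[CH:5]=[C:7](\C)[O:8][SiH3:6]`

`C[C:7](=[O:8])[C@@H:5](c1ccncc1)[SiH3:6]>>C/[C:7]([O:8][SiH3:6])=[CH:5]\c1ccncc1`

Read from left to right, both reactions drawn here are of one class: each is a 1,3-shift of a silyl group from carbon to oxygen.

The single change between the two structures is the group on C5: an isobutyl group in the isobutyl member, a 4-pyridyl group in the 4-pyridyl member. Each reactant is a ketone, in which C7 carries a methyl group, is double-bonded to O8 and is joined by a single bond to C5. C5 also bears one hydrogen, the silyl group through Si6, and the varied group. In the isobutyl member that group reaches C5 through a methylene carbon, which leads on to a carbon with two methyl groups. In the 4-pyridyl member C5 is bonded directly to the ring carbon opposite the ring nitrogen of a six-membered ring. In both reactions Si6-O8 forms and Si6-C5 breaks. C5-C7 rises to a double bond and C7-O8 drops to a single bond. The varied group therefore sits directly on a reacting atom, C5, which loses its bond to Si6. Each product is a silyl enol ether, in which C5 keeps its hydrogen and the varied group, C7 keeps its methyl group, and O8 links C7 to Si6.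

Both kinds of energy rest on the geometries computed at B3LYP-D3(BJ)/def2-SVP, and the harmonic frequencies are computed there too; the level and the medium stay the same throughout: B3LYP-D3(BJ)/def2-SVP, in the gas phase; a gap is called only where it is larger than 1.0 kcal/mol; the two barriers have the same kind of zero: the reactant at its lowest located minimum; a free energy here means 298.15 K and an ideal gas at 1 atm for every molecule.

For the isobutyl member the barrier in electronic energy is 30.6 kcal/mol, for the 4-pyridyl member it is 26.4 kcal/mol; the 4-pyridyl member's is the lower by 4.2 kcal/mol.

In free energy, the isobutyl member has a barrier of 30.7 kcal/mol and the 4-pyridyl member one of 27.1 kcal/mol, a gap of 3.6 kcal/mol with the 4-pyridyl member as the lower.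

The change from electronic energy to free energy moves the isobutyl member's barrier by +0.1 kcal/mol and the 4-pyridyl member's by +0.7 kcal/mol; with its sign, as the 4-pyridyl member's barrier less the isobutyl member's, the gap reads -4.2 kcal/mol and then -3.6 kcal/mol: a move of 0.6 kcal/mol.

Over 196 counted pairs, made of 185 reactions of this class, a gap moves by 0.5 kcal/mol in the median where a barrier moves by 0.4 kcal/mol (sizes alone), and by 0.9 kcal/mol or less in eight pairs of ten; among the 127 pairs with a called gap in electronic energy the order is the same in free energy for 105, the other way round for none and too close to call for 22; the count takes in this pair too.

For a further pair of this class, the gap in free energy is estimated as the gap in electronic energy, plus or minus 0.9 kcal/mol in eight cases of ten; the barriers themselves move no further in this class: 0.4 kcal/mol in the median against 0.5 kcal/mol; the 0.9 kcal/mol comes from the spread of the gaps' moves and says nothing of the error of the harmonic treatment.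

Here the gap moves by 0.6 kcal/mol, which is within the allowance of 0.9 kcal/mol; the order of the two holds, with the 4-pyridyl member the lower in electronic energy as in free energy.

How often such an estimate holds was counted on some computed cases of the class; for further cases it may hold less often.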